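`COC(=O)C[C:6](=[O:9])[CH2:2][Si:8](C)(C)C>>COC(=O)C[C:6]([O:9][Si:8](C)(C)C)=[CH2:2]`

`C[Si:8](C)(C)[CH2:2][C:6](C1CC1)=[O:9]>>C[Si:8](C)(C)[O:9][C:6](C1CC1)=[CH2:2]`

Read from left to right, both reactions drawn here are of one class: each is a 1,3-shift of a silyl group from carbon to oxygen.

The single change between the two structures is the group on C6: the (methoxycarbonyl)methyl member carries there a methylene linked to a methyl ester, and the cyclopropyl member carries a three-membered carbocycle joined through one ring carbon. Each reactant is a ketone. C6 is the carbonyl carbon, double-bonded to O9 and singly bonded to C2, and C2 is a methylene that also bears a trimethylsilyl group through Si8. The varied group is bonded directly to C6, the atom that links C2 and O9 in the reacting chain. The bond changes are the same in both reactions. The Si8-O9 bond forms and the Si8-C2 bond breaks, so the silyl group passes from C2 to O9. C2-C6 rises to a double bond, and C6-O9 drops to a single bond. Each product is a silyl enol ether, with C2 as a terminal methylene and O9 linking C6 to the trimethylsilyl group. C6 keeps its group, so the ester of the (methoxycarbonyl)methyl member and the ring of the cyclopropyl member stand intact in the products.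

For either member a barrier is the height above the reactant at its lowest located minimum; gaps of 1.0 kcal/mol or less are left uncalled; all barriers here are electronic energies in the gas phase; the geometries come from B3LYP-D3(BJ)/def2-SVP for both levels.

At M06-2X/def2-TZVP the barrier is 33.6 kcal/mol for the (methoxycarbonyl)methyl member and 31.2 kcal/mol for the cyclopropyl member; between the two lies a gap of 2.4 kcal/mol, the cyclopropyl member being the lower.

At ωB97M-V/def2-TZVP, the (methoxycarbonyl)methyl member has a barrier of 32.5 kcal/mol and the cyclopropyl member one of 30.6 kcal/mol; the gap is 1.9 kcal/mol, and the lower barrier is the cyclopropyl member's.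

With the change of level the (methoxycarbonyl)methyl member's barrier moves by -1.1 kcal/mol and the cyclopropyl member's by -0.6 kcal/mol; the cyclopropyl member's barrier less the (methoxycarbonyl)methyl member's makes a gap of -2.4 kcal/mol before the change and of -1.9 kcal/mol after, a move of 0.5 kcal/mol.

Across 196 counted pairs of 185 reactions in this class, barriers move by 0.6 kcal/mol in the median, gaps by 0.2 kcal/mol, each taken without its sign; in eight of ten pairs the gap moves by 0.5 kcal/mol at most; among the 126 pairs with a called gap at M06-2X/def2-TZVP the order is the same at ωB97M-V/def2-TZVP for 118, the other way round for none and too close to call for 8; this pair is among those counted.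

When a further pair of the class is taken up, take the gap at M06-2X/def2-TZVP as the estimate of the gap at ωB97M-V/def2-TZVP, usually to within 0.5 kcal/mol; a barrier by itself moves by 0.6 kcal/mol in the median, at least twice as far as a gap (0.2 kcal/mol); these numbers are on the change of level alone, not on how true either level is.

For this pair the gap's move is 0.5 kcal/mol: within the 0.5 kcal/mol that covers eight cases of ten; the pair's order holds: the cyclopropyl member has the lower barrier at M06-2X/def2-TZVP and at ωB97M-V/def2-TZVP.

How often such an estimate holds was counted on some computed cases of the class; for further cases it may hold less often.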